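`C[CH:3]=[N+:1]=[N-:6].CN(C)[CH:5]=[CH2:2]`

Notes to self, diazoalkane plus enamine. The ring in which the bonds change has five atoms: C3, N1, N6, C2, C5. Three of them come from `C[CH:3]=[N+:1]=[N-:6]`, where C3 carries a methyl group and a hydrogen, N1 is the middle nitrogen with the formal positive charge, and N6 is the terminal nitrogen with the formal negative charge. The other two come from `CN(C)[CH:5]=[CH2:2]`, where C5 bears the dimethylamino group and C2 is the methylene end. The whole reaction is `C[CH:3]=[N+:1]=[N-:6].CN(C)[CH:5]=[CH2:2]>>CN(C)[C@@H:5]1[C@H:3](C)[N:1]=[N:6][CH2:2]1`.

Reading the drawn structures: C3-C5 forms and N6-C2 forms, which closes the ring. C3-N1 drops to a single bond. C5-C2 drops to a single bond. In the product `C[C@@H]1N=NC[C@@H]1N(C)C` the two nitrogens stay joined by a double bond, the methyl group and the dimethylamino group sit on neighbouring ring carbons, and the formal charges are gone. So the substituted carbon of one partner ends up joined to the substituted carbon of the other, and the terminal nitrogen takes the methylene end.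

Questions I want answered while walking along the path. How many stages does the path have? Where on it does the transition state lie? How far have the two new bonds come there, one against the other? How high is the climb?

Conventions, so that I can still read these notes next year: the bond orders are of Wiberg's kind, in the IAO basis and the charges are IAO charges. For the energies, barriers are counted from the complex of the two partners; unless something else is named they are given in electronic energy, in the gas phase, at B3LYP-D3(BJ)/def2-SVP.

On the number of stages, the path has a single stage. That leaves one saddle point to locate.

Start on the reactant side and look at the two gaps that have to close, carbon to carbon and nitrogen to carbon. In the calculation, at 27% of the stretch of the path in which the bonds change the electronic energy at B3LYP-D3(BJ)/def2-SVP in the gas phase is 19.1 kcal/mol above the complex of the two partners, with C3-C5 at 2.40 Å (bond order 0.19), N6-C2 at 2.37 Å (0.18).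

Next thing to look for is the top. According to the computed path, the transition state lies at 41% of the stretch of the path in which the bonds change. In terms of the bond changes, judged by how far the bond changes have come, the transition state is early. For the two new bonds against each other, C3-C5 and N6-C2 are about equally far along at the transition state.

How high is the top? The geometry level yields a barrier of 21.8 kcal/mol in electronic energy above the complex of the two partners at B3LYP-D3(BJ)/def2-SVP in the gas phase. The single point on the same geometry comes out as a barrier of 23.8 kcal/mol in electronic energy above the complex of the two partners at ωB97M-V/def2-TZVP//B3LYP-D3(BJ)/def2-SVP in the gas phase.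

Beyond the top I want a marker for each new bond on its own scale. For the carbon-carbon bond, C3-C5 reaches half of its change at 50% of the stretch of the path in which the bonds change. For the nitrogen-carbon bond, N6-C2 reaches half of its change at 52% of that stretch.

Last stop is on the product side, where the thing to check is again the same pair of distances with their bond orders, plus what is left of the energy. There, at 75% of the stretch of the path in which the bonds change the electronic energy at B3LYP-D3(BJ)/def2-SVP in the gas phase is 5.4 kcal/mol above the complex of the two partners, with C3-C5 at 1.84 Å (bond order 0.78), N6-C2 at 1.89 Å (0.76).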